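We begin at the reactant end of the path, with both partners on the board and every drawn bond in place. The step as drawn is `O=C1CC[N+:1](=[CH2:4])[N-:7]1.FC(F)(F)[N:8]=[CH2:2]>>O=C1CC[N:1]2[CH2:4][N:8](C(F)(F)F)[CH2:2][N:7]12`. As drawn, from left to right, this step is a 1,3-dipolar cycloaddition of an azomethine imine to an imine.

Take the left-hand partner. It is a five-membered ring with a carbonyl group and two ring methylene groups. Its two ring nitrogens are N1 and N7, joined to each other. N1 carries the formal positive charge and a double bond out of the ring to the methylene carbon C4; N7 carries the formal negative charge and is bonded to the carbonyl carbon. The right-hand partner is the imine: C2 is a methylene end, double-bonded to N8, and N8 bears the trifluoromethyl group.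

Two bonds form, C4-N8 and N7-C2. C4-N1 drops to a single bond, and N8-C2 drops to a single bond. The atoms N1, C4, N8, C2 and N7 then make up a new ring, which shares N1 and N7 with the old ring. The drawn product carries no formal charge on N1 or N7.

Two things stay open on the board: where the transition state lies on the path and how high it stands. We need two conventions for the numbers. For the energies, the level is B3LYP-D3(BJ)/def2-SVP in the gas phase and the energies are given in electronic energy, unless something else is named; a barrier is counted from the complex of the two partners. For the bonds, by bond order is meant the Wiberg bond order in the IAO basis.

We walk the path from the reactant end, and our eyes stay on two pairs of atoms, C4 with N8 and N7 with C2. 26% into the stretch of the path in which the bonds change, the electronic energy at B3LYP-D3(BJ)/def2-SVP in the gas phase stands at 6.1 kcal/mol above the complex of the two partners; C4-N8 is 2.62 Å long (bond order 0.08), N7-C2 is 2.25 Å long (0.20).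

Where does the transition state lie? The transition state comes at 53% of the stretch of the path in which the bonds change. And judged by the bonds, does it come early or late? Judged by how far the bond changes have come, the transition state is early. How high does it stand? In the calculation the climb comes out as an 11.4 kcal/mol barrier in electronic energy above the complex of the two partners at B3LYP-D3(BJ)/def2-SVP in the gas phase. Beside it the calculation places an 11.5 kcal/mol barrier in electronic energy above the complex of the two partners at ωB97M-V/def2-TZVP//B3LYP-D3(BJ)/def2-SVP in the gas phase. The path runs in one stage. This transition state is the exo one.

Beyond the saddle point we return to C4 and N8, and to N7 and C2. 74% into the stretch of the path in which the bonds change, the electronic energy at B3LYP-D3(BJ)/def2-SVP in the gas phase stands at 3.5 kcal/mol above the complex of the two partners; C4-N8 is 1.97 Å long (bond order 0.59), N7-C2 is 1.60 Å long (0.84). At 74% of that stretch the path is not yet at its end: the energy there lies 28.3 kcal/mol above the minimum at the product end of the path. The calculation gives a reaction energy in electronic energy between the minima at the two ends of the path at B3LYP-D3(BJ)/def2-SVP in the gas phase that comes to -24.8 kcal/mol.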